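A carbonyl group on one side and a nitrogen bearing a hydrogen and an aromatic ring on the other: those are the neighbours of the bond you asked about. In `Clc1cc(c(Sc2[c:3]([cH:4]ccc2)[NH:2][C:1]([CH2:5]CN2CCCC2)=[O:6])cc1)Cl`, compound P, the carbonyl carbon C1 also holds C5, the start of a chain that ends at a pyrrolidine nitrogen, while N2 holds H2 and C3 of a benzene ring, whose adjacent ring carbon carries a sulfur leading to a dichlorophenyl ring. In `c1ccn[c:12]([C:11]([NH:14][c:10]2c3c(ccc2)ccc(n3)C)=[O:13])[n:8]1`, compound Q, the carbonyl carbon C11 holds C12 of a pyrimidine ring instead, a carbon flanked by ring nitrogens, N8 among them, while N14 holds H14 and C10 of a quinoline, whose ring nitrogen sits beside the fusion carbon next to C10, with a methyl group on the carbon next to that nitrogen. The step, each time, is a rotation about the bond from carbon to nitrogen in an N-aryl amide. At the axis both hold a carbonyl oxygen, a hydrogen on nitrogen and an aromatic carbon on nitrogen; they part at the remaining bond of the carbonyl carbon, a chain methylene in compound P and a ring carbon between nitrogens in compound Q, and at the aromatic ring, a benzene carrying sulfur against a quinoline. Both geometries and energies were taken from a neural network potential named OrbMol v2. Take compound P first, and watch the hydrogen on nitrogen and the aromatic carbon as the bond turns. C3 and H2 of compound P trade places: C3 is on the side of O6 before the turn, H2 after the turn. The torsion O6-C1-N2-H2 of compound P is about 170° before the turn, 69° at the saddle point and about 10° after the turn. The torsion angle O6-C1-N2-C3 of compound P moves from about 10° through -65° at the saddle to about -165°. At the saddle point C3 and H2 of compound P straddle the carbonyl plane and lean toward O6. Before the turn C1-N2 of compound P is 1.37 Å, at the transition state 1.45 Å, after the turn 1.38 Å. The angle sum at N2 of compound P reads about 345° at the transition state, against 357° before the turn and 360° after the turn. C1-C5 of compound P is 1.51 Å before the turn, 1.51 Å at the saddle and 1.52 Å after the turn. A turn about N2-C3 of compound P comes with the motion: the twist about N2-C3 (zero when flat) of compound P goes from about 45° before the turn to about 30° at the transition state and to about 45° after the turn. Gas-phase electronic energy is meant, counted from the first minimum. The path passes over a saddle point 14.8 kcal/mol above the start for compound P. Each barrier comes from one starting conformer only. The second minimum of compound P sits 4.2 kcal/mol above the first. That leaves 10.6 kcal/mol for the reverse step of compound P. Now turn to the second drawing. Before the turn C10 of compound Q stands on the side of O13, and after the turn H14 does. Before the turn C11-N14 of compound Q is 1.36 Å, at the saddle point 1.43 Å, after the turn 1.37 Å. The bonds from H14 to N8 run through N14, C11 and C12. The distance H14···N8 of compound Q reads 3.6 Å at the saddle, against 2.2 Å before the turn and 3.8 Å after the turn. A turn about C10-N14 of compound Q comes with the motion, and a turn about C11-C12 of compound Q comes with the motion. This turn takes a climb of 21.1 kcal/mol to the saddle point for compound Q. The end of compound Q lies 7.4 kcal/mol above the start. Each molecule has one computed transition state here, and more may exist. Keep that caveat beside every value here. OrbMol v2 was trained to match ωB97M-V with def2-TZVPD. Now to your question: which amide has the taller climb? Compound Q has the higher barrier, 6.3 kcal/mol above that of compound P. Remember what the drawings hold beyond the axis: a pyrrolidine and a dichlorophenyl ring in compound P, a quinoline with its methyl group and a pyrimidine in compound Q. The molecules differ in more than the groups beside the axis.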